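The diene `FC(F)(F)/[CH:6]=[CH:1]/[CH:4]=[CH2:3]` and the five-membered unsaturated lactone `O=C1OC[CH:9]=[CH:7]1` can join in four ways. In every path two new carbon-carbon bonds close a six-membered carbocycle onto the lactone ring. The paths differ in which end of the diene meets which alkene carbon, and in the shape of the transition state, endo or exo. C6 bears the trifluoromethyl group and C3 is the methylene end of the diene. C7 is the alkene carbon next to the lactone carbonyl, and C9 is the one next to the ring methylene group. In the two ortho paths C3-C9 forms and C6-C7 forms, which places the trifluoromethyl group on the carbon beside C7. In the two meta paths C3-C7 forms and C6-C9 forms, and the trifluoromethyl group ends beside C9. Each pairing has an endo and an exo version, and these give diastereomers: `O=C1OC[C@@H:9]2[CH2:3][CH:4]=[CH:1][C@H:6](C(F)(F)F)[C@H:7]12` from endo ortho, `O=C1OC[C@@H:9]2[C@H:7]1[CH2:3][CH:4]=[CH:1][C@@H:6]2C(F)(F)F` from endo meta, `O=C1OC[C@H:9]2[C@H:6](C(F)(F)F)[CH:1]=[CH:4][CH2:3][C@@H:7]12` from exo meta and `O=C1OC[C@@H:9]2[CH2:3][CH:4]=[CH:1][C@@H:6](C(F)(F)F)[C@H:7]12` from exo ortho. In all four, C4-C1 rises to a double bond, while C3-C4 drops to a single bond, C1-C6 drops to a single bond and C7-C9 drops to a single bond. In each transition state the reacting atoms form a ring of six atoms.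

Three questions are open. How far have the new bonds come at each saddle point? How evenly do the two of them share the change? How high is each barrier?

On the terms used for the bonds, bond orders are Wiberg bond orders in the IAO basis and charges are IAO charges, at B3LYP-D3(BJ)/def2-SVP. On the endo ortho path, the two forming bonds have made 36% of their change in bond order on average at the transition state of the endo ortho path. On the endo meta path, the two forming bonds have made 35% of their change in bond order on average at the transition state of the endo meta path. For the exo meta path, the two forming bonds have made 35% of their change in bond order on average at the transition state of the exo meta path, and C6-C9 and C3-C7 are about equally far along at the transition state of the exo meta path. For the exo ortho path, the two forming bonds have made 36% of their change in bond order on average at the transition state of the exo ortho path. As to the position of the saddle points, the transition state is early in all four paths.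

The evenness of the bond changes is expressed by the synchronicity, and the four paths stand in rising order of the synchronicity at the transition state: the endo ortho path, 0.83, and the exo ortho path, 0.84, about the same; the endo meta path, 0.93, and the exo meta path, 0.97, about the same.

The charges on the two termini of the diene give a further contrast between the pairings. The endo ortho saddle point carries a charge of -0.25 e on C3 at the transition state of the endo ortho path and a charge of -0.16 e on C6. The endo meta saddle point carries a charge of -0.22 e on C3 at the transition state of the endo meta path and a charge of -0.19 e on C6.

Now the energies, with one convention: unless something else is named, an energy here is an electronic energy at ωB97M-V/def2-TZVP on geometries from B3LYP-D3(BJ)/def2-SVP in the gas phase, and a barrier is counted from the separated molecules. The four paths are computed to stand in rising order of the barrier in electronic energy above the separated molecules at ωB97M-V/def2-TZVP//B3LYP-D3(BJ)/def2-SVP in the gas phase: the endo meta path, 19.3 kcal/mol; the exo meta path, 20.5 kcal/mol; the endo ortho path, 22.0 kcal/mol; the exo ortho path, 23.9 kcal/mol. The series spans a range of 4.6 kcal/mol between the lowest and the highest value of the barrier in electronic energy above the separated molecules at ωB97M-V/def2-TZVP//B3LYP-D3(BJ)/def2-SVP in the gas phase in the series.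

Does the reaction energy go along with the barrier here? Among the four paths, in three of the five pairs that differ in both, the lower barrier in electronic energy above the separated molecules at ωB97M-V/def2-TZVP//B3LYP-D3(BJ)/def2-SVP in the gas phase goes with the higher reaction energy between the separate, relaxed molecules of the two sides, in the other two with the lower: the two do not go one way together; in one further pair the barrier differs though the reaction energy does not. The products themselves stand in rising order of the reaction energy in electronic energy between the separate, relaxed molecules of the two sides at ωB97M-V/def2-TZVP//B3LYP-D3(BJ)/def2-SVP in the gas phase: the exo ortho path, -45.4 kcal/mol, and the exo meta path, -45.0 kcal/mol, about the same; the endo meta path, -42.7 kcal/mol; the endo ortho path, -39.3 kcal/mol.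

The verdict remains. In the calculation, the endo meta path is favoured over the exo meta path, of the paths computed. The gap between these two is also computed: the barrier in electronic energy above the separated molecules at ωB97M-V/def2-TZVP//B3LYP-D3(BJ)/def2-SVP in the gas phase of the endo meta path lies 1.2 kcal/mol below that of the exo meta path.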